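Two bonds have to be made in `COC(=O)[C:3](C(C)=O)=[N+:8]=[N-:6].C/[CH:2]=[CH:5]\C=O>>COC(=O)[C@@:3]1(C(C)=O)[N:8]=[N:6][C@H:2](C)[C@@H:5]1C=O`: C3-C5 and N6-C2. No drawn bond breaks outright. C3-N8 drops to a single bond, and C5-C2 drops to a single bond.

In the diazo compound `COC(=O)[C:3](C(C)=O)=[N+:8]=[N-:6]`, C3 bears a methyl ester group and an acetyl group and is joined to N8. N8 carries the formal positive charge and N6, at the end of the chain, the formal negative charge. In the alkene `C/[CH:2]=[CH:5]\C=O`, C2 carries a methyl group and C5 a formyl group, and these two carbons share the double bond. The drawing pairs the two molecules in one way: C3 goes to C5, the carbon with the formyl group, and N6 goes to C2, the carbon with the methyl group. In `COC(=O)[C@@:3]1(C(C)=O)[N:8]=[N:6][C@H:2](C)[C@@H:5]1C=O`, five atoms make up the new ring: C3, N8, N6, C2 and C5. C3 keeps the ester group and the acetyl group, and C2 and C5 each keep their own group. N8 and N6 are drawn with a double bond between them in the ring, and neither carries a formal charge there.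

The step drawn here, read from left to right, is a 1,3-dipolar cycloaddition of a diazo compound to an alkene.

The level is B3LYP-D3(BJ)/def2-SVP in the gas phase, the energies are given in electronic energy and a barrier is counted from the complex of the two partners, unless something else is named. Throughout, charges are IAO charges and bond orders are Wiberg bond orders in the IAO basis. The path has a single stage.

What distances and bond orders do the pairs C3 with C5 and N6 with C2 show on the climb? In the calculation, the point at 24% of the stretch of the path in which the bonds change has an electronic energy at B3LYP-D3(BJ)/def2-SVP in the gas phase of 21.4 kcal/mol above the complex of the two partners, with 2.51 Å for C3-C5 (bond order 0.11), 2.19 Å for N6-C2 (0.20).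

How high does the path stand at its transition state? The saddle point carries a barrier of 27.9 kcal/mol above the complex of the two partners, in electronic energy at B3LYP-D3(BJ)/def2-SVP in the gas phase. The same structure carries a barrier of 29.9 kcal/mol above the complex of the two partners, in electronic energy at ωB97M-V/def2-TZVP//B3LYP-D3(BJ)/def2-SVP in the gas phase.

Where on the path does that transition state lie? 49% of the stretch of the path in which the bonds change lies before the transition state. How far have the two forming bonds come at that saddle point? The two forming bonds have made 43% of their change in bond order at the transition state, on average: by that measure (under 40% early, over 60% late) it is central; where it lies on the way, in per cent of the stretch, is another measure.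

What do C3-C5 and N6-C2 show beyond the transition state? The point at 73% of the stretch of the path in which the bonds change has an electronic energy at B3LYP-D3(BJ)/def2-SVP in the gas phase of 20.0 kcal/mol above the complex of the two partners, with 2.02 Å for C3-C5 (bond order 0.62), 1.65 Å for N6-C2 (0.83). From the point at 73% of that stretch the energy has 21.5 kcal/mol yet to fall to the minimum at the product end of the path. The step has a reaction energy of -1.5 kcal/mol between the minima at the two ends of the path, in electronic energy at B3LYP-D3(BJ)/def2-SVP in the gas phase. B3LYP-D3(BJ)/def2-SVP puts this step's reaction energy too high: on the same geometries ωB97M-V/def2-TZVP gives -10.8 kcal/mol.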